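One bond has to be made and none is drawn as broken in `COC(=O)[C:1](/[CH:7]=[CH:4]/c1ccccc1Cl)=[N+:2]=[N-:3]>>COC(=O)[C:1]1=[CH:7][C@@H:4](c2ccccc2Cl)[N:3]=[N:2]1`: C4-N3 forms. The step drawn here, read from left to right, is a 1,5-electrocyclisation of a vinyldiazo compound to a 3H-pyrazole. But a drawing is only a claim, so read it atom by atom. On the left, C1 carries the ester group and is bonded to N2, N2 is bonded to N3, and N3 is the open end of that chain. C7 joins C1 to C4, and C4 bears the chlorophenyl ring. On the right, N3 is bonded to C4 and to N2, and N2 is bonded to C1. The ring drawn on the right has five atoms. Three further bonds need watching. C4-C7 drops to a single bond, and so does C1-N2. C7-C1 rises to a double bond. No hydrogen moves in the drawing: C4 and C7 each keep theirs. The ester group stays on C1 on both sides, and the aryl ring stays on C4.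

A structure gives no energy, though, and a sceptic wants the terms of any figure stated in advance. What follows is electronic energy at B3LYP-D3(BJ)/def2-SVP in the gas phase wherever nothing else is named, with each barrier counted from the minimum at the reactant end of the path. Charges are IAO charges and bond orders are Wiberg bond orders in the IAO basis. What separates C4 from N3 near the start of the stretch in which the bonds change, and where does the energy stand there? 2% into the stretch of the path in which the bonds change, the electronic energy at B3LYP-D3(BJ)/def2-SVP in the gas phase stands at 19.1 kcal/mol above the minimum at the reactant end of the path; C4-N3 is 2.59 Å long (bond order 0.11).

The atoms to keep an eye on remain C4 and N3. Where does the transition state lie? The transition state comes at 42% of the stretch of the path in which the bonds change. Judged by how far the bond changes have come, the transition state is early. Along the path the bonds change in one stage. And how high is the climb to it? The climb comes out as a barrier of 27.2 kcal/mol in electronic energy above the minimum at the reactant end of the path at B3LYP-D3(BJ)/def2-SVP in the gas phase. Beside it stands a barrier of 27.5 kcal/mol in electronic energy above the minimum at the reactant end of the path at ωB97M-V/def2-TZVP//B3LYP-D3(BJ)/def2-SVP in the gas phase.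

Back to the new bond, C4-N3. At what point of the stretch is it half changed? C4-N3 is half changed at 50% of the stretch of the path in which the bonds change. What are the length and bond order of C4-N3 at that place? 50% into the stretch of the path in which the bonds change, the electronic energy at B3LYP-D3(BJ)/def2-SVP in the gas phase stands at 26.8 kcal/mol above the minimum at the reactant end of the path; C4-N3 is 2.07 Å long (bond order 0.52). Still, the point at 50% of that stretch is not the path's end: its energy stands 20.6 kcal/mol above the minimum at the product end of the path. The step as a whole carries a reaction energy in electronic energy between the minima at the two ends of the path at B3LYP-D3(BJ)/def2-SVP in the gas phase that comes to 6.2 kcal/mol. With the geometries unchanged, a better level, ωB97M-V/def2-TZVP, gives this step a reaction energy of -3.5 kcal/mol. Whether the step is uphill or downhill therefore depends on the level.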